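I have one step in front of me: `C/[C:6]([CH:9]=[CH2:5])=[CH:8]\COC/[CH:3]=[CH:1]/C(F)(F)F>>C[C:6]1=[CH:9][CH2:5][C@H:1](C(F)(F)F)[C@H:3]2COC[C@H:8]12`. C5-C1 forms and C8-C3 forms. C5-C9 drops to a single bond, C6-C8 drops to a single bond, C1-C3 drops to a single bond, and C9-C6 rises to a double bond. The chain through the ether oxygen already links C8 and C3, so a five-membered ring closes beside the new six-membered ring of C1, C3, C8, C6, C9 and C5. As drawn, from left to right, this step is an intramolecular Diels-Alder reaction.

Now I fix the structures. The saddle point and the minima on both sides were optimised at B3LYP-D3(BJ)/def2-SVP, and each other level is a single point on those geometries. At the saddle point, the ring fusion is trans. The level is B3LYP-D3(BJ)/def2-SVP in the gas phase and the energies are given in electronic energy, unless something else is named; a barrier is counted from the reactant at its lowest located minimum.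

How high is the barrier on these structures? What does each single point give? How far does each one stand from the geometry's own level?

I begin at the geometry's own level, with a barrier of 20.6 kcal/mol in electronic energy above the reactant at its lowest located minimum at B3LYP-D3(BJ)/def2-SVP in the gas phase. The first single point carries a barrier of 25.7 kcal/mol in electronic energy above the reactant at its lowest located minimum at B3LYP/6-31G(d)//B3LYP-D3(BJ)/def2-SVP in the gas phase. Keeping that basis set, the second carries a barrier of 22.8 kcal/mol in electronic energy above the reactant at its lowest located minimum at M06-2X/6-31G(d)//B3LYP-D3(BJ)/def2-SVP in the gas phase. Then I take a pair with one functional and two basis sets. The first of the pair carries a barrier of 25.9 kcal/mol in electronic energy above the reactant at its lowest located minimum at ωB97X-D/6-311+G(d,p)//B3LYP-D3(BJ)/def2-SVP in the gas phase. The second of the pair carries a barrier of 26.9 kcal/mol in electronic energy above the reactant at its lowest located minimum at ωB97X-D/def2-TZVP//B3LYP-D3(BJ)/def2-SVP in the gas phase. On that same basis set, the remaining single point carries a barrier of 25.2 kcal/mol in electronic energy above the reactant at its lowest located minimum at ωB97M-V/def2-TZVP//B3LYP-D3(BJ)/def2-SVP in the gas phase.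

Now the two ends of the path. Where does the product lie against the reactant? The geometry's own level has a reaction energy in electronic energy between the separate, relaxed molecules of the two sides at B3LYP-D3(BJ)/def2-SVP in the gas phase that comes to -37.1 kcal/mol. The first single point has a reaction energy in electronic energy between the separate, relaxed molecules of the two sides at B3LYP/6-31G(d)//B3LYP-D3(BJ)/def2-SVP in the gas phase that comes to -33.9 kcal/mol. The second has a reaction energy in electronic energy between the separate, relaxed molecules of the two sides at M06-2X/6-31G(d)//B3LYP-D3(BJ)/def2-SVP in the gas phase that comes to -43.1 kcal/mol. The pair has a reaction energy in electronic energy between the separate, relaxed molecules of the two sides at ωB97X-D/6-311+G(d,p)//B3LYP-D3(BJ)/def2-SVP in the gas phase that comes to -40.2 kcal/mol and a reaction energy in electronic energy between the separate, relaxed molecules of the two sides at ωB97X-D/def2-TZVP//B3LYP-D3(BJ)/def2-SVP in the gas phase that comes to -39.2 kcal/mol. The remaining single point has a reaction energy in electronic energy between the separate, relaxed molecules of the two sides at ωB97M-V/def2-TZVP//B3LYP-D3(BJ)/def2-SVP in the gas phase that comes to -40.2 kcal/mol.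

I return to the barrier and measure each single point against the geometry's own level, in the same order. For the first, in electronic energy in the gas phase, the change from B3LYP-D3(BJ)/def2-SVP to B3LYP/6-31G(d)//B3LYP-D3(BJ)/def2-SVP raises the barrier, counted from the reactant at its lowest located minimum, by 5.0 kcal/mol. For the second, in electronic energy in the gas phase, the change from B3LYP-D3(BJ)/def2-SVP to M06-2X/6-31G(d)//B3LYP-D3(BJ)/def2-SVP raises the barrier, counted from the reactant at its lowest located minimum, by 2.2 kcal/mol. For the first of the pair, in electronic energy in the gas phase, the change from B3LYP-D3(BJ)/def2-SVP to ωB97X-D/6-311+G(d,p)//B3LYP-D3(BJ)/def2-SVP raises the barrier, counted from the reactant at its lowest located minimum, by 5.2 kcal/mol. For the second of the pair, in electronic energy in the gas phase, the change from B3LYP-D3(BJ)/def2-SVP to ωB97X-D/def2-TZVP//B3LYP-D3(BJ)/def2-SVP raises the barrier, counted from the reactant at its lowest located minimum, by 6.3 kcal/mol. For the remaining single point, in electronic energy in the gas phase, the change from B3LYP-D3(BJ)/def2-SVP to ωB97M-V/def2-TZVP//B3LYP-D3(BJ)/def2-SVP raises the barrier, counted from the reactant at its lowest located minimum, by 4.6 kcal/mol.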